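The bonds to make and break in `O=C[c:1]1nc[cH:4][n:9][n:3]1.CC(C)(C)C[C:8]#[CH:2]>>CC(C)(C)C[c:8]1[cH:4]cn[c:1](C=O)[cH:2]1.[N:9]#[N:3]` are these: C1-C2 and C4-C8 form, C1-N3 and N9-C4 break. The step drawn here, read from left to right, is a Diels-Alder reaction of a triazine or pyridazine with an alkyne in which dinitrogen leaves in the same kinetic step. From the saddle point the path followed at this level leads down to the aromatic ring and dinitrogen and passes the bicyclic adduct's geometry without stopping at a minimum. The triazine `O=C[c:1]1nc[cH:4][n:9][n:3]1` is a six-membered ring of three nitrogens and three carbons. C1 lies between N3 and the third ring nitrogen and carries the formyl group. C4 carries a hydrogen and stands next to N9, and N9 is bonded to N3. C1 and C4 lie across the ring from each other, and these are the two ring carbons that take up the alkyne. The alkyne `[CH:2]#[C:8]CC(C)(C)C` is terminal. C2 is its end carbon and carries a hydrogen. C8 is its inner carbon and carries a neopentyl group, a methylene joined to a tert-butyl group. What is new in `CC(C)(C)C[c:8]1[cH:4]cn[c:1](C=O)[cH:2]1` is a pyridine ring, built from C1, C2, C8 and C4 with the third ring nitrogen and the carbon next to it, and the triple bond between C2 and C8 ends up as one of its ring bonds. C2 and C4 each bear a hydrogen, C1 the formyl group and C8 the neopentyl group. N3 and N9, neighbours in the triazine, leave as dinitrogen, `N#N`. Counted from the separated molecules: electronic energies, gas phase, geometries from B3LYP-D3(BJ)/def2-SVP throughout. This step's barrier reads 28.2 kcal/mol at B3LYP/def2-SVP and 18.9 kcal/mol at B3LYP-D3(BJ)/def2-SVP, a move by -9.3 kcal/mol. In its class, 296 steps computed alike, the same change comes to -10.0 kcal/mol in the median and to between -11.9 kcal/mol and -8.5 kcal/mol in eight of ten: this step lies inside that span. The class's median added to the barrier at B3LYP/def2-SVP estimates the barrier at B3LYP-D3(BJ)/def2-SVP for a next step computed alike, 1.9 kcal/mol being the allowance: of the steps counted, eight of ten or more bear that out. Before anything is added, this step's two barriers stand 9.3 kcal/mol apart; the sum comes to 18.2 kcal/mol with the median, 0.7 kcal/mol away: within the allowance. The 296 steps counted do not include this step.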